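The forecaster could see the structures, the bonds that change, the level, the medium and the question asked. It could see no number of the calculation: no energy, no length, no bond order. The reaction before it, as drawn, is `C[C:4](=[O:1])[CH:9]=[C:5]=[O:8].Fc1cccc([CH:10]=[O:7])c1>>C[C:4]1=[CH:9][C:5](=[O:8])[O:7][C@H:10](c2cccc(F)c2)[O:1]1`.

As drawn, from left to right, this step is a [4+2] cycloaddition of an alpha-oxoketene with a carbonyl compound to a 1,3-dioxin-4-one.

Partner A is `C[C:4](=[O:1])[CH:9]=[C:5]=[O:8]`, which bears O1, C4, C5, O8 and C9, and partner B is `[O:7]=[CH:10]c1cccc(F)c1`, which bears O7 and C10.

What changes in the drawing? Two bonds form, O1-C10 and C5-O7. The product is drawn with a six-membered ring that holds two oxygens. In the drawing, C4-C9 rises to a double bond, while O1-C4, C9-C5 and C10-O7 each drop to a single bond. The methyl group stays on C4, and the fluorinated aryl ring stays on C10.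

How high might the barrier be? The forecaster reasoned that the two partners would have to align face to face. It thought that the lost translational and rotational freedom would put the free-energy barrier well above the electronic one. It reasoned that the barrier would still stay short of high, since ketenes of this kind should be very reactive toward carbonyl partners.

Which new contact should be the shorter at the saddle point? The forecaster reasoned that C5 would be strongly electrophilic and that O7 would be a good donor toward it. It expected C5-O7 to form first and to be rather short at the transition state. The forecaster thought that O1 would be a weaker nucleophile and that C10 would be only modestly activated. O1-C10 should lag and be long at the saddle point.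

How would the whole transition state look? The forecaster concluded that it would be central, midway between reactants and product in bond formation and ring geometry.

Now the calculation, beginning with the height of the climb. The level is ωB97M-V/def2-TZVP//B3LYP-D3(BJ)/def2-SVP in the gas phase and the energies are given in free energy (low modes after Grimme, 1 atm), unless something else is named; a barrier is counted from the complex of the two partners. With the saddle point and the minima on both sides kept as optimised at B3LYP-D3(BJ)/def2-SVP, the barrier in free energy (low modes after Grimme, 1 atm) above the complex of the two partners in the gas phase comes to 8.8 kcal/mol at B3LYP-D3(BJ)/def2-SVP, 6.8 kcal/mol at B3LYP/6-31G(d), 13.2 kcal/mol at M06-2X/6-31G(d), 8.2 kcal/mol at PBE0-D3(BJ)/def2-SVP and 12.6 kcal/mol at ωB97M-V/def2-TZVP. The blind forecast of 19.0 kcal/mol for the barrier in free energy (low modes after Grimme, 1 atm) above the complex of the two partners at ωB97M-V/def2-TZVP//B3LYP-D3(BJ)/def2-SVP in the gas phase was 6.4 kcal/mol too high.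

What lies across the saddle point? The step as a whole comes to a reaction energy of -15.6 kcal/mol in free energy (low modes after Grimme, 1 atm) between the minima at the two ends of the path at ωB97M-V/def2-TZVP//B3LYP-D3(BJ)/def2-SVP in the gas phase.

How long are the new contacts at the saddle point? The optimised structure has C5-O7 at 2.02 Å at the transition state. The forecast of 1.75 Å for C5-O7 was 0.27 Å too short. The other new contact comes out as O1-C10 at 2.25 Å. The forecast of 2.10 Å for O1-C10 was 0.15 Å too short, which counts as a hit. The ring at the far end of the path has O1-C10 at 1.43 Å at the product end of the path and C5-O7 at 1.39 Å.

What motion carries the system across? The saddle point has a single imaginary frequency of 122i cm-1. C5-O7 makes up 69% of the stretching of the two forming bonds in the imaginary mode.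

What does each partner pay to reach that shape? The electronic distortion energy of partner A at B3LYP-D3(BJ)/def2-SVP in the gas phase, 13.3 kcal/mol, is larger than that of partner B, 1.4 kcal/mol. Set against this cost is an electronic interaction energy of -16.4 kcal/mol between the two distorted partners at the transition state at B3LYP-D3(BJ)/def2-SVP in the gas phase.

Which pair of frontier orbitals lies closer? The gap from the HOMO of partner B to the LUMO of partner A at B3LYP-D3(BJ)/def2-SVP, 5.7 eV, is larger than the gap from the HOMO of partner A to the LUMO of partner B at B3LYP-D3(BJ)/def2-SVP, 4.9 eV.

Which way does charge move on the way to the saddle point? Charges are IAO charges and bond orders are Wiberg bond orders in the IAO basis, at B3LYP-D3(BJ)/def2-SVP. Partner B has given up 0.09 e of charge at the transition state, and partner A has taken up 0.09 e of charge at the transition state.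

How far have the bonds come? The bond order of O1-C10 at the transition state, 0.14, is smaller than that of C5-O7, 0.24. Inside partner A the saddle point has a bond order of 1.18 for C4-C9 at the transition state and a bond order of 1.47 for C9-C5. C5-O7 has made 25% of its change in bond order, and O1-C10 has made 14% of its change in bond order. The two forming bonds have made 20% of their change in bond order on average. The blind forecast that the transition state would be central does not hold: this is an early transition state.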